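The bonds to be made and changed are named by the atom labels of `C/[N:1]=[N+:7](\C)[N-:9]C(=O)C(F)(F)F.C/[CH:8]=[CH:5]\C>>C[N:1]1[N:7](C)[N:9](C(=O)C(F)(F)F)[C@@H:5](C)[C@H:8]1C`: N1-C8 and N9-C5 form, N1-N7 drops to a single bond, and C8-C5 drops to a single bond. As drawn, from left to right, this step is a 1,3-dipolar cycloaddition of an azimine to an alkene.

The azimine `C/[N:1]=[N+:7](\C)[N-:9]C(=O)C(F)(F)F` is an open chain of three nitrogen atoms. N1 carries a methyl group and is drawn with a double bond to N7. N7 carries the second methyl group of the chain and the formal positive charge. N9, at the other end of the chain, carries the formal negative charge and a trifluoroacetyl group, attached through its carbonyl carbon. The alkene `C/[CH:8]=[CH:5]\C` has its double bond between C8 and C5. Each of these two carbons bears one hydrogen and one methyl group, and the two methyl groups are drawn cis across the double bond.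

The product `C[C@@H:8]1[C@H:5](C)[N:9](C(=O)C(F)(F)F)[N:7](C)[N:1]1C` is a neutral, saturated five-membered ring of three nitrogen atoms and two carbon atoms. None of the bonds of the two reactants is gone on the product side: the atoms joined in the azimine and in the alkene remain joined in the ring. N7 carries no formal charge in the product, and neither does N9, which keeps the trifluoroacetyl group. C5 and C8 are stereocentres in the product, and their two methyl groups are drawn cis on the ring.

Reaction energies are differences between the separate, relaxed molecules of the two sides; the comparison is of electronic energies in the gas phase; one set of geometries, optimised at B3LYP-D3(BJ)/def2-SVP, serves both levels. At B3LYP/def2-SVP this step's reaction energy is -32.9 kcal/mol; at B3LYP-D3(BJ)/def2-SVP it is -43.4 kcal/mol: a shift of -10.5 kcal/mol. Over 232 counted steps of this class, the median shift is -9.4 kcal/mol, with eight of ten between -10.9 kcal/mol and -7.8 kcal/mol; among those counted, this step lies inside that span. For a further step in this class, take 9.4 kcal/mol off the value at B3LYP/def2-SVP, and the result estimates its reaction energy at B3LYP-D3(BJ)/def2-SVP; the margin is 1.6 kcal/mol, as far as that span reaches from the median; it is the shift's spread that the margin measures: how near either level comes to the true value is another matter. For this step the rule yields -32.9 kcal/mol less 9.4 kcal/mol, that is -42.3 kcal/mol, against -43.4 kcal/mol at B3LYP-D3(BJ)/def2-SVP, a gap of 1.1 kcal/mol, inside the margin.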